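What changes at the atoms of this step, and how high is its barrier? Let us read the groups on and next to the reacting atoms off the reaction as drawn: `COc1cccc([C:4]#[N+:2][CH-:9]/[C:6](C)=[N:7]/C)c1>>COc1cccc(-[c:4]2[n:7](C)[c:6](C)[cH:9][n:2]2)c1`. The step drawn here, read from left to right, is a ring closure of a C-imidoyl nitrile ylide to an imidazole.

C4 carries a phenyl ring, and that ring has a methoxy group in the meta position to C4. C4 is triple-bonded to N2, which bears the formal positive charge. N2 carries nothing beyond its two chain neighbours, C4 and C9. C9 bears one hydrogen and the formal negative charge. It is also bonded to C6, which carries a methyl group and is double-bonded to N7. N7 carries a methyl group of its own. The reactant is therefore an open chain of five atoms, running C4, N2, C9, C6, N7, and its only ring is the phenyl ring. The chain ends are C4, with the aryl group, and N7, with the methyl group.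

Now to the bonds. C4-N7 forms and joins the two chain ends. It is the one bond that forms, and no bond breaks. Reading the product in a Kekulé drawing, C4-N2 drops to a double bond. C9-C6 rises to a double bond. C6-N7 drops to a single bond.

What is new in the product is a five-membered imidazole ring, with the formal charges gone. C4 now bears the aryl group between two ring nitrogens, and N7 is bonded to both C4 and C6.

Electronic energies in the gas phase, barriers from the reactant at its lowest located minimum; both levels on geometries from B3LYP-D3(BJ)/def2-SVP. 1.9 kcal/mol at B3LYP/def2-SVP, 1.3 kcal/mol at B3LYP-D3(BJ)/def2-SVP: this step's barrier moves by -0.6 kcal/mol between the two. The class's own record, 40 steps computed alike: a median move of -0.9 kcal/mol, eight of ten from -1.3 kcal/mol to 0.0 kcal/mol: this step lies inside that span. What to allow for on a next step of this class computed alike: 0.9 kcal/mol around the barrier at B3LYP/def2-SVP with the class's median added, as in eight of ten or more of these steps. For this step too the sum came within the allowance: 1.0 kcal/mol, 0.3 kcal/mol from its barrier at B3LYP-D3(BJ)/def2-SVP; taken as it is, the barrier at B3LYP/def2-SVP misses that at B3LYP-D3(BJ)/def2-SVP by 0.6 kcal/mol; this step is itself among the 40 steps counted.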